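`C[Se@@:1](=[O:6])[CH2:2]/[CH:3]=[CH:5]/C1CCC1`

C5-O6 has to be made and C2-Se1 has to be broken in `C[Se@@:1](=[O:6])[CH2:2]/[CH:3]=[CH:5]/C1CCC1>>C[Se:1][O:6][C@@H:5](C1CCC1)[CH:3]=[CH2:2]`. As drawn, from left to right, this step is a [2,3]-sigmatropic rearrangement of an allylic sulfoxide or selenoxide (the Mislow-Evans type).

What is the reactant? It is an allylic selenoxide. Se1 carries a methyl group, a doubly bonded O6 and the methylene carbon C2, and it is a stereocentre as drawn. C2 is joined to C3, and C3 is doubly bonded to C5. C5 bears a hydrogen and a cyclobutyl ring of four carbons. The double bond between C3 and C5 is drawn trans.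

Which atoms take part? There are five: Se1, O6, C5, C3 and C2. O6 bonds to C5, the end of the allyl unit opposite C2, and Se1 parts from C2 in the same step. At the saddle point these reacting atoms form a ring of five atoms.

What happens to the bonds in between? C3-C2 rises to a double bond, C5-C3 drops to a single bond, and Se1-O6 drops to a single bond.

What stays as it was? The methyl group on Se1 and the cyclobutyl ring on C5 appear on both sides of the arrow, and none of their bonds changes.

What is new in the product? Se1 now bears just the methyl group and O6, and the new bond C5-O6 ties that oxygen to carbon. C5 is now a stereocentre as drawn, and C2 has become the methylene end of a terminal double bond.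

Barriers from the reactant at its lowest located minimum, in electronic energy, in the gas phase, on geometries optimised at B3LYP-D3(BJ)/def2-SVP. The barrier of this step: 15.2 kcal/mol at M06-2X/def2-TZVP; 15.1 kcal/mol at ωB97M-V/def2-TZVP; the move, -0.1 kcal/mol. Its class, 63 steps computed alike, has a median of +0.4 kcal/mol for that change, with eight of ten from -0.3 kcal/mol to +1.0 kcal/mol: this step lies inside that span. Between M06-2X/def2-TZVP and ωB97M-V/def2-TZVP the class's median move is small, +0.4 kcal/mol: on a next step of this class computed alike it is the allowance that counts: 0.7 kcal/mol around the barrier at M06-2X/def2-TZVP with the median added, as in eight of ten or more of these steps. For this step the sum is 15.6 kcal/mol and the barrier at ωB97M-V/def2-TZVP 15.1 kcal/mol: 0.5 kcal/mol apart, within the allowance; with nothing added the two barriers lie 0.1 kcal/mol apart; this step is itself among the 63 steps counted.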